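The drawing of this reaction, `C/[N+:1]([O-:9])=[CH:7]/c1ccccc1F.C1[CH:4]=[CH:5]1>>C[N:1]1[O:9][C@H:5]2C[C@H:4]2[C@H:7]1c1ccccc1F`, places a methyl group on N1 and a fluorine-bearing phenyl ring on C7, and at C4 and C5 a shared methylene carbon and one hydrogen each. The step drawn here, read from left to right, is a 1,3-dipolar cycloaddition of a nitrone to an alkene.

The nitrone `C/[N+:1]([O-:9])=[CH:7]/c1ccccc1F` holds three of the reacting atoms in a chain: O9 is bonded to N1, and N1 is doubly bonded to C7. As drawn, N1 bears a formal positive charge and O9 a formal negative charge. The third neighbour of N1 is the methyl carbon. C7 holds one hydrogen and the aryl group. In that aryl group the fluorine stands on the ring carbon directly adjacent to the carbon bonded to C7.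

The alkene `C1=CC1` is cyclopropene: a ring of three carbons, two of them joined by the double bond and the third a methylene carbon. In the labelled form `C1[CH:4]=[CH:5]1`, C4 and C5 are the two alkene carbons. They carry identical groups as drawn, so the labels alone tell them apart: C4 is the carbon that meets C7, and C5 is the carbon that meets O9.

The product is `C[N:1]1[O:9][C@H:5]2C[C@H:4]2[C@H:7]1c1ccccc1F`. Two bonds form. C7-C4 is the new bond from the nitrone carbon to one alkene carbon, and O9-C5 is the new bond from the nitrone oxygen to the other. C7-N1 drops to a single bond, and C4-C5 drops to a single bond. N1 and O9 remain joined, and the drawn product carries neither of the formal charges of the nitrone. N1, O9, C5, C4 and C7 are linked in one ring in the product. The methylene carbon stays bonded to C4 and C5, so a ring of three carbons remains, fused to the new ring at C4 and C5. C7 keeps its hydrogen and its aryl group, and N1 keeps its methyl group. The drawn product assigns a configuration at each of C4, C5 and C7. At the saddle point the reacting atoms form a ring of five atoms, and the shape is exo.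

How far a bond has come means the share that it has made of its change in Wiberg bond order between the path's two ends; energies are electronic, at B3LYP-D3(BJ)/def2-SVP, in the gas phase, counted from the complex of the two partners. This step's barrier is 11.0 kcal/mol and its reaction energy -41.4 kcal/mol. The saddle point has C7-C4 at 2.34 Å (bond order 0.27) and O9-C5 at 2.14 Å (bond order 0.30). On the mean the two forming bonds have come 29% of their way at the saddle point; the 415 steps of its class computed alike show a median of 39%, eight of ten between 30% and 42%: this step lies at the lower edge of that span, within a point of its end. Of these steps the half with a reaction energy of -20.9 kcal/mol or under has its saddle points at a median of 37%, the other half at 41%: in this class the bonds have come less far at the saddle points of the more downhill steps; this step is of the more downhill half. Three classes computed alike, in the order of their median reaction energies, each with that median and with the median of how far the bonds have come at its saddle points: an addition of a singlet carbene to an alkyne (a cyclopropene forms), 45 steps: -66.8 kcal/mol, 26%; this step's class, 415 steps: -20.9 kcal/mol, 39%; a cheletropic loss of carbon monoxide from a cyclic ketone to a diene, 333 steps: +28.4 kcal/mol, 58%. Within 9 points of the median of this step's class: there lie eight of ten or more of its steps, and so much a next step of the class has to allow for; less far the more downhill that next step is.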